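We begin at the reactant end of the path, with every bond still as drawn. Here is the step you have to read today: `F/[CH:9]=[CH:6]/[CH2:1][Si:3](F)(F)F>>F[C@H:9]([CH:6]=[CH2:1])[Si:3](F)(F)F`. The step drawn here, read from left to right, is a 1,3-silyl shift of an allylsilane.

Start on the left side. You have a chain of three carbons. C9 carries a fluorine and one hydrogen, and it is double-bonded to C6. C6 carries one hydrogen and is joined by a single bond to C1, a methylene carbon. C1 holds Si3, and Si3 carries three fluorines.

Now turn to the right side. Si3 stands on C9, the carbon with the fluorine, and C1 has become a terminal methylene end. Notice that the skeleton stays a chain of three carbons, C1, C6 and C9, on both sides. What travels is Si3, from one end of that chain to the other. You can read all of this from the drawing alone.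

Now count the bonds you must change. Si3-C9 forms and Si3-C1 breaks. C1-C6 rises to a double bond, and C6-C9 drops to a single bond. The three fluorines stay on Si3, and the fourth fluorine stays on C9. On the right side, C9 has four different neighbours: hydrogen, fluorine, Si3 and C6.

Two conventions hold for everything that comes now. Energies are given in electronic energy at B3LYP-D3(BJ)/def2-SVP in the gas phase, unless something else is named, and a barrier is counted from the minimum at the reactant end of the path. Keep in mind too that the charges are IAO charges and the bond orders are of Wiberg's kind, in the IAO basis. The path has a single stage.

Keep your eye on Si3 and its two carbons, C9 and C1: at 50% of the stretch of the path in which the bonds change the electronic energy at B3LYP-D3(BJ)/def2-SVP in the gas phase is 53.2 kcal/mol above the minimum at the reactant end of the path, with Si3-C9 at 2.19 Å (bond order 0.31), Si3-C1 at 2.15 Å (0.38).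

Where does the transition state lie? The transition state lies at 54% of the stretch of the path in which the bonds change.

How high is the barrier you have to cross? The calculation finds a barrier of 53.6 kcal/mol in electronic energy above the minimum at the reactant end of the path at B3LYP-D3(BJ)/def2-SVP in the gas phase. Beside that figure stands a barrier of 53.2 kcal/mol in electronic energy above the minimum at the reactant end of the path at ωB97M-V/def2-TZVP//B3LYP-D3(BJ)/def2-SVP in the gas phase.

How far have the forming and breaking bonds come at the transition state? The two forming and breaking bonds have made 53% of their change in bond order at the transition state, on average: by that measure (under 40% early, over 60% late) it is central; where it lies on the way, in per cent of the stretch, is another measure.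

Now look again at Si3, C9 and C1: at 97% of the stretch of the path in which the bonds change the electronic energy at B3LYP-D3(BJ)/def2-SVP in the gas phase is 30.9 kcal/mol above the minimum at the reactant end of the path, with Si3-C9 at 1.89 Å (bond order 0.75), Si3-C1 at 2.71 Å (0.07).

The point at 97% of that stretch is not the path's end: its energy stands 21.6 kcal/mol above the minimum at the product end of the path. The calculation gives a reaction energy in electronic energy between the minima at the two ends of the path at B3LYP-D3(BJ)/def2-SVP in the gas phase that comes to 9.3 kcal/mol.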